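The bonds to make in `C[N:8]=[N+:2]=[N-:7].CN(C)C(=O)[C:9]1=[CH:5]CCC1>>CN(C)C(=O)[C@:9]12CCC[C@H:5]1[N:7]=[N:2][N:8]2C` are N8-C9 and N7-C5. In the scheme, N8 is the azide nitrogen carrying the methyl group, N7 is the bare nitrogen at the other end, and N2 stands in the middle. On the other partner, C9 is the ring carbon bearing the dimethylamide group, and C5 is the other carbon of the double bond, the one with a hydrogen on it. Nothing comes off either molecule. C9-C5 drops to a single bond, and N8-N2 drops to a single bond as well, while N2-N7 is drawn double on both sides. The product has a new ring of five atoms, N8, N2, N7, C5 and C9, and it shares C9 and C5 with the original carbon ring. As drawn, from left to right, this step is a 1,3-dipolar cycloaddition of an azide to an alkene.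

Anyone reading a barrier in a paper has two questions here. How high is the barrier on the way to the saddle point? How far does that figure differ from one level to the next?

The saddle point and the minima on both sides were optimised at B3LYP-D3(BJ)/def2-SVP. At the saddle point the reacting atoms form a ring of five atoms, and the carbonyl group on C9 is s-trans. The levels B3LYP-D3(BJ)/def2-TZVP and M06-2X/6-31G(d) are single points on those same geometries. Unless something else is named, an energy here is an electronic energy at B3LYP-D3(BJ)/def2-SVP in the gas phase and a barrier is counted from the separated molecules.

The first of these single points shares its functional with the geometry's own level and swaps the basis set. Set against B3LYP-D3(BJ)/def2-SVP, B3LYP-D3(BJ)/def2-TZVP//B3LYP-D3(BJ)/def2-SVP raises the barrier, counted from the separated molecules, by 5.2 kcal/mol; both barriers are in electronic energy in the gas phase. The second swaps functional and basis set at once. Set against B3LYP-D3(BJ)/def2-SVP, M06-2X/6-31G(d)//B3LYP-D3(BJ)/def2-SVP raises the barrier, counted from the separated molecules, by 3.2 kcal/mol; both barriers are in electronic energy in the gas phase. With the shifts in hand, what are the barriers themselves? On the geometries optimised at B3LYP-D3(BJ)/def2-SVP, the saddle point's and those of the minima on both sides, the barrier in electronic energy above the separated molecules in the gas phase comes to 10.0 kcal/mol at B3LYP-D3(BJ)/def2-SVP, 15.2 kcal/mol at B3LYP-D3(BJ)/def2-TZVP and 13.2 kcal/mol at M06-2X/6-31G(d).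

That leaves the product side of the saddle point: what separates the starting azide and alkene from the relaxed product? At the geometry's own level, the calculation arrives at a -31.7 kcal/mol reaction energy between the separate, relaxed molecules of the two sides, in electronic energy at B3LYP-D3(BJ)/def2-SVP in the gas phase. For the same two sides, the first single point returns a -23.2 kcal/mol reaction energy between the separate, relaxed molecules of the two sides, in electronic energy at B3LYP-D3(BJ)/def2-TZVP//B3LYP-D3(BJ)/def2-SVP in the gas phase. The second single point comes out at a -38.6 kcal/mol reaction energy between the separate, relaxed molecules of the two sides, in electronic energy at M06-2X/6-31G(d)//B3LYP-D3(BJ)/def2-SVP in the gas phase. Outside that comparison, ωB97M-V/def2-TZVP, which benchmarks usually find more accurate, gives this step a barrier of 16.4 kcal/mol and a reaction energy of -33.8 kcal/mol on the same geometries.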